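Bonds to make and break in `C[C:1]([CH-:6][N+:3](c1cccnc1)=[CH2:2])=[C:9](C)[CH3:7]>>C/[C:1](=[CH:6]/[N:3](c1cccnc1)[CH3:2])[C:9](C)=[CH2:7]`, by label: H7-C2 forms and H7-C7 breaks.

The step drawn here, read from left to right, is a [1,6] shift of hydrogen from a methyl group, cis to the dipole on the far carbon of the vinyl group, to the methylene end of a vinyl azomethine ylide, giving an N-methyl-1-aminodiene.

Left side first. The reactant is a single molecule, neutral overall, drawn with a formal plus on N3 and a formal minus on C6, which bears one hydrogen. N3 carries a pyridine ring and is double-bonded to C2. C2 is a bare methylene end with two hydrogens of its own, waiting for the former H7. C7 is a methyl group on C9, and H7 is one of its three hydrogens. C1 and C9 are the two carbons of the drawn vinyl double bond, and each has a further methyl group on it.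

Right side now. The product is again a single molecule, this time with no formal charge anywhere: an open-chain diene with an amine nitrogen at the C6 end. C2 has become a methyl group on N3, with the former H7 as its third hydrogen. C7 has become a methylene end with two hydrogens. In the drawing, N3-C2 drops to a single bond and C7-C9 rises to a double bond. C9-C1 drops to a single bond and C1-C6 rises to a double bond. That new C1-C6 double bond is drawn with N3 and C9 cis across it.

The class is one in which one molecule becomes another; a single level serves throughout, B3LYP-D3(BJ)/def2-SVP in the gas phase, for geometries and harmonic frequencies too; both reaction energies are differences between the reactant and the product, each at its lowest located minimum, product side less reactant side. This step's reaction energy: -28.3 kcal/mol in electronic energy, -27.0 kcal/mol with zero-point energy; the correction is +1.3 kcal/mol. Every vibration keeps some energy even at absolute zero, its zero-point energy, and the correction is the change of that energy; the number of molecules stays the same, so no free motion is traded for vibration: the correction comes from vibrations that have grown stiffer or softer. Across all classes, over 17,607 computed steps in which one molecule becomes another (none larger than 26 non-hydrogen atoms), the median of the corrections is 0.0 kcal/mol and four in five fall between -0.9 kcal/mol and +1.9 kcal/mol; without a class to go by, the rule by the count of molecules gives the estimate: the electronic reaction energy itself, with a margin of 1.9 kcal/mol. Among 127 counted steps of this class the median correction is +1.0 kcal/mol; +0.6 kcal/mol to +1.6 kcal/mol holds four in five; this step's own correction lies inside that range. For a further step of the class: add 1.0 kcal/mol to its electronic reaction energy to obtain the one with zero-point energy; margin 0.6 kcal/mol (how far that range reaches from its median: at least four in five of the counted steps stay within that margin); a margin here is on the correction alone, not on the reaction energy's own accuracy; a class whose margin is over half of its median (0.6 kcal/mol on 1.0 kcal/mol) settles the correction's sign in four cases of five and leaves its size between +0.6 kcal/mol and +1.6 kcal/mol: the sign carries over, the amount does not. Worked on this step, the rule by the count of molecules keeps -28.3 kcal/mol; the calculation has -27.0 kcal/mol; the two lie 1.3 kcal/mol apart, inside the count's margin of 1.9 kcal/mol. Worked with the class's median, -28.3 kcal/mol plus 1.0 kcal/mol comes to -27.3 kcal/mol, which lies 0.3 kcal/mol from the computed -27.0 kcal/mol, inside the class's margin of 0.6 kcal/mol; the nearer estimate is the class's.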